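What can be said before any number is allowed in? Start with the step as drawn: `C/C(O)=[C:6](O)\[C:5]([OH:7])=[C:8](/C)N>>[H]/[O+:7]=[C-:5]/[C:8](C)(N)/[C:6](O)=C(\C)O`. On the left, C6 bears a hydroxyl group and a double bond to a carbon that has a methyl group and a hydroxyl group of its own. Its neighbour C5 bears the hydroxyl oxygen O7 and a double bond to C8, and C8 carries a methyl group and an amino group. On the right, C8 holds that methyl group, that amino group, C5 and C6. C5 has two neighbours, C8 and O7, and the drawing puts a negative charge on C5 and a positive charge on O7, which keeps its hydrogen.

Read as bonds, C6-C8 forms and C6-C5 breaks, so C6 has shifted from C5 to C8. C5-O7 rises to a double bond and C5-C8 drops to a single bond. At the saddle point, three of the four labelled atoms, C5, C6 and C8, form a ring, and C5-O7 lies outside it.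

What has to be known next? How high does that saddle point stand, where does the product end lie, and how much does each figure depend on the level of theory? The saddle point and the minima on both sides were optimised at B3LYP-D3(BJ)/def2-SVP, and every other level here is a single point on those geometries. One convention comes first: unless something else is named, an energy here is an electronic energy at B3LYP-D3(BJ)/def2-SVP in the gas phase, and a barrier is counted from the minimum at the reactant end of the path. For the step itself, the calculation finds a barrier of 58.0 kcal/mol in electronic energy above the minimum at the reactant end of the path at B3LYP-D3(BJ)/def2-SVP in the gas phase. The product end comes with a reaction energy of 49.1 kcal/mol in electronic energy between the minima at the two ends of the path at B3LYP-D3(BJ)/def2-SVP in the gas phase.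

A barrier is always a barrier at some level, so what does a second level give? The next single point yields a barrier of 59.0 kcal/mol in electronic energy above the minimum at the reactant end of the path at M06-2X/def2-TZVP//B3LYP-D3(BJ)/def2-SVP in the gas phase. Its partner for the product end is a reaction energy of 50.7 kcal/mol in electronic energy between the minima at the two ends of the path at M06-2X/def2-TZVP//B3LYP-D3(BJ)/def2-SVP in the gas phase. How large is the shift against the level of the optimisation? Set against B3LYP-D3(BJ)/def2-SVP, M06-2X/def2-TZVP//B3LYP-D3(BJ)/def2-SVP moves the barrier, counted from the minimum at the reactant end of the path, by 1.0 kcal/mol, which counts as about the same, both in electronic energy in the gas phase.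

One level remains to be asked. Its single point delivers a barrier of 57.7 kcal/mol in electronic energy above the minimum at the reactant end of the path at ωB97M-V/def2-TZVP//B3LYP-D3(BJ)/def2-SVP in the gas phase. The same question about the product end brings a reaction energy of 47.0 kcal/mol in electronic energy between the minima at the two ends of the path at ωB97M-V/def2-TZVP//B3LYP-D3(BJ)/def2-SVP in the gas phase. And the shift for this last level? Set against B3LYP-D3(BJ)/def2-SVP, ωB97M-V/def2-TZVP//B3LYP-D3(BJ)/def2-SVP moves the barrier, counted from the minimum at the reactant end of the path, by 0.3 kcal/mol, which counts as about the same, both in electronic energy in the gas phase.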